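Question: for the rearrangement `NN[C:8](=O)[C:1](=[CH2:5])[NH2:2]>>NN[C:8](=O)[CH2:5][C-:1]=[NH2+:2]`, follow the changing bonds along the reaction path and state where the transition state lies and how high the barrier is.

Answer. The bonds change within a ring of three atoms, made up of C8, C1 and C5. In the reactant `NN[C:8](=O)[C:1](=[CH2:5])[NH2:2]`, the carbonyl carbon C8 is attached to C1. C1 also carries the amino nitrogen N2 and the terminal methylene carbon C5, to which it is drawn with a double bond. In the product `NN[C:8](=O)[CH2:5][C-:1]=[NH2+:2]`, C8 is attached to C5, and C1 is left with two neighbours only, C5 and N2. The whole hydrazide group has therefore moved from one carbon to the adjacent one. Reading the two drawings side by side gives the list of changes. C8-C5 forms. C8-C1 breaks. C1-C5 drops to a single bond. C1-N2 rises to a double bond, and the product is drawn with a negative formal charge on C1 and a positive one on N2. The carbonyl oxygen and the two hydrazide nitrogens keep their drawn connections throughout.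

Four questions remain open. Does the path hold an intermediate station? Where in the course of the bond changes does the transition state lie? How far have C8-C5 and C8-C1 come at given points of the path? How high is the barrier?

Two conventions are needed for the answers. On energies, barriers are counted from the minimum at the reactant end of the path; unless something else is named they are given in electronic energy, in the gas phase, at B3LYP-D3(BJ)/def2-SVP. On bonding, the bond orders are of Wiberg's kind, in the IAO basis.

As to the course of the migration, the path runs in one stage.

Now the path is walked from the reactant end. The thing to look at near the start of the stretch is the position of C8 relative to its old partner C1 and its new partner C5. The calculation finds that at 4% of the stretch of the path in which the bonds change the electronic energy at B3LYP-D3(BJ)/def2-SVP in the gas phase is 27.9 kcal/mol above the minimum at the reactant end of the path, with C8-C5 at 2.21 Å (bond order 0.06), C8-C1 at 1.57 Å (0.89).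

Next comes the place of the saddle point, where C8 is held between the two carbons of the three-membered ring. According to the calculation, the transition state comes at 55% of the stretch of the path in which the bonds change, and judged by how far the bond changes have come, the transition state is central. At which points of the stretch does each of the two bonds to C8 pass the middle of its change? The calculation gives that C8-C5 is half changed at 53% of the stretch of the path in which the bonds change, and that C8-C1 is half changed at 54% of that stretch.

The height of the saddle point answers the fourth question. The path itself shows a barrier of 65.3 kcal/mol in electronic energy above the minimum at the reactant end of the path at B3LYP-D3(BJ)/def2-SVP in the gas phase. A single-point energy on the same geometries yields a barrier of 64.5 kcal/mol in electronic energy above the minimum at the reactant end of the path at ωB97M-V/def2-TZVP//B3LYP-D3(BJ)/def2-SVP in the gas phase.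

What remains is the product end of the stretch. There the same two distances from C8 are to be read again, along with the energy that the molecule still holds above its starting minimum. The calculation finds that at 97% of the stretch of the path in which the bonds change the electronic energy at B3LYP-D3(BJ)/def2-SVP in the gas phase is 45.6 kcal/mol above the minimum at the reactant end of the path, with C8-C5 at 1.57 Å (bond order 0.88), C8-C1 at 2.20 Å (0.07).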